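On seeing `C/[CH:1]=[O+:8]/[O-:9].O=[N+]([O-])/[CH:7]=[CH:5]/C(F)(F)F>>C[C@H:1]1[O:8][O:9][C@H:7]([N+](=O)[O-])[C@H:5]1C(F)(F)F`, the forecaster thought of a reactive carbonyl oxide meeting an activated alkene with strong withdrawing groups on both carbons.

As drawn, from left to right, this step is a 1,3-dipolar cycloaddition of a carbonyl oxide to an alkene.

Partner A is `C/[CH:1]=[O+:8]/[O-:9]`, which bears C1, O8 and O9, and partner B is `O=[N+]([O-])/[CH:7]=[CH:5]/C(F)(F)F`, which bears C5 and C7.

What does the drawing fix? C1 carries the methyl group. C7 carries the nitro group, and C5 carries the trifluoromethyl group. C1-C5 forms and O9-C7 forms. C1-O8 drops to a single bond and C5-C7 drops to a single bond. The drawn product holds a five-membered ring with its two oxygens side by side.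

How high a barrier should such a pair face? The forecaster reasoned that both groups on the alkene would withdraw electrons strongly. It reasoned that the high-lying occupied orbital of the dipole would dominate the interaction. It expected a barrier lower than that of an unactivated alkene, counted from a complex held by dipolar attraction.

How long should the two forming bonds be at the transition state? The forecaster argued that the nitro group would polarize the alkene and draw charge toward C7. It concluded that O9 would bind there at the shorter distance. It expected C1-C5 to stay longer, since the trifluoromethyl group should hinder approach at C5. It assumed as well that forming carbon-carbon bonds would stand longer than forming carbon-oxygen bonds.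

Where on the path should the saddle point sit? With a reactive dipole and a polarized alkene, the transition state should sit early. The forecaster expected both forming bonds to remain long against their final lengths.

What does the calculation say about the two contacts? The path crosses a saddle point with a single imaginary frequency of 186i cm-1. Of the stretching of the two forming bonds in the imaginary mode, C1-C5 makes up 59%. For the carbon-carbon contact, the calculation sets a C1-C5 distance of 1.54 Å at the product end of the path against a C1-C5 distance of 2.45 Å at the transition state. The forecast of 2.32 Å for C1-C5 is 0.13 Å shorter than the calculated value and counts as a hit. The oxygen-carbon contact comes next, with an O9-C7 distance of 1.37 Å at the product end of the path set against an O9-C7 distance of 2.17 Å at the transition state. The forecast of 2.02 Å for O9-C7 is 0.15 Å shorter than the calculated value and counts as a hit.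

The bonding itself is the next question. The charges are IAO charges and the bond orders are of Wiberg's kind, in the IAO basis, at B3LYP-D3(BJ)/def2-SVP. The computed saddle point has a C1-C5 bond order of 0.20 at the transition state and an O9-C7 bond order of 0.25. Of the two bonds drawn double in the reactants, it has a C1-O8 bond order of 1.41 and a C5-C7 bond order of 1.61. On average the two forming bonds stand at 16% of their change in bond order. The blind forecast that the transition state would be early holds: the saddle point is early.

Which pair of frontier orbitals lies closer in energy? One pair consists of the HOMO of partner A at -6.3 eV at B3LYP-D3(BJ)/def2-SVP and the LUMO of partner B at -3.3 eV at B3LYP-D3(BJ)/def2-SVP. The other pair consists of the HOMO of partner B at -8.7 eV at B3LYP-D3(BJ)/def2-SVP and the LUMO of partner A at -2.1 eV at B3LYP-D3(BJ)/def2-SVP. The gap from the HOMO of partner B to the LUMO of partner A at B3LYP-D3(BJ)/def2-SVP, 6.6 eV, is larger than the gap from the HOMO of partner A to the LUMO of partner B at B3LYP-D3(BJ)/def2-SVP, 2.9 eV.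

How much energy does the whole step carry? The level is ωB97M-V/def2-TZVP//B3LYP-D3(BJ)/def2-SVP in the gas phase and the energies are given in electronic energy, unless something else is named; a barrier is counted from the complex of the two partners. From one end of the path to the other, the calculation gives a reaction energy of -57.8 kcal/mol in electronic energy between the minima at the two ends of the path at ωB97M-V/def2-TZVP//B3LYP-D3(BJ)/def2-SVP in the gas phase.

Does a surrounding continuum move the barrier? Going from the gas phase to a conductor-like polarizable continuum model of acetonitrile at B3LYP-D3(BJ)/def2-SVP, in electronic energy, raises the barrier, counted from the complex of the two partners, by 1.1 kcal/mol. Going from the gas phase to a conductor-like polarizable continuum model of toluene at B3LYP-D3(BJ)/def2-SVP, in electronic energy, moves the barrier, counted from the complex of the two partners, by 0.5 kcal/mol, which counts as about the same.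

And how high is the barrier itself? With the saddle point and the minima on both sides kept as optimised at B3LYP-D3(BJ)/def2-SVP, the barrier in electronic energy above the complex of the two partners in the gas phase comes to 1.0 kcal/mol at B3LYP-D3(BJ)/def2-SVP, 2.6 kcal/mol at M06-2X/6-311+G(d,p), 1.6 kcal/mol at M06-2X/6-31G(d), 3.0 kcal/mol at M06-2X/def2-TZVP and 2.2 kcal/mol at ωB97M-V/def2-TZVP. The blind forecast of 8.0 kcal/mol for the barrier in electronic energy above the complex of the two partners at ωB97M-V/def2-TZVP//B3LYP-D3(BJ)/def2-SVP in the gas phase lies 5.8 kcal/mol over the calculated value.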